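In `C[C:6]1=[N+:7]([O-:3])CCC1.C[N:4]=[CH2:8]>>C[C@:6]12CCC[N:7]1[O:3][N:4](C)[CH2:8]2` the bonds to be made are C6-C8 and O3-N4, while C6-N7 and C8-N4 each drop to a single bond. The step drawn here, read from left to right, is a 1,3-dipolar cycloaddition of a nitrone to an imine. This way round is one of two ways in which these two partners could add; calculation alone does not settle which way such partners take in an experiment. The nitrone partner is a five-membered ring built from C6, N7 and three methylene carbons. N7 carries a formal positive charge, and O3, bonded to it, carries a formal negative charge. Besides N7, C6 is bonded to a methyl group and to one ring methylene. The imine partner is an open-chain molecule in which C8 is a methylene end with two hydrogens and N4 carries a methyl group. The product is a neutral bicycle with no formal charges. Its new five-membered ring contains C6, N7, O3, N4 and C8, and it shares the C6-N7 bond with the ring of the nitrone. Within the new ring, N7, O3 and N4 make a chain of three heteroatoms. C6 has four neighbours in the product, namely the methyl group, the ring methylene, N7 and C8, and it is drawn as a stereocentre with one configuration. C8 is a methylene group between C6 and N4. Reaction energies are differences between the separate, relaxed molecules of the two sides; the energies are electronic, in the gas phase; one set of geometries, optimised at B3LYP-D3(BJ)/def2-SVP, serves both levels. This step's reaction energy reads 4.8 kcal/mol at B3LYP-D3(BJ)/def2-SVP and 11.0 kcal/mol at B3LYP-D3(BJ)/def2-TZVP: a shift of +6.2 kcal/mol. Over 73 counted steps of this class, the shift has a median of +7.7 kcal/mol, eight of ten from +6.9 kcal/mol to +9.6 kcal/mol; this step, not one of those counted, lies under that span. On a further step of the class, the estimate of the reaction energy at B3LYP-D3(BJ)/def2-TZVP is the value at B3LYP-D3(BJ)/def2-SVP plus 7.7 kcal/mol, with a margin of 1.9 kcal/mol (how far that span reaches from its median); that margin is on the change of level alone. This step by the rule: 4.8 kcal/mol plus 7.7 kcal/mol comes to 12.5 kcal/mol; the value computed at B3LYP-D3(BJ)/def2-TZVP is 11.0 kcal/mol, 1.5 kcal/mol away, inside the margin; since the margin is the span's longer side, a step beyond the end nearer the median can still lie inside it. With the geometries unchanged, a better level, ωB97M-V/def2-TZVP, gives this step a reaction energy of -0.1 kcal/mol.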